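Start with what the drawing shows, before any number is allowed in. The methoxycarbonyl member is `N#C[C:2]#[N+:5][O-:6].COC(=O)[CH:1]=[C:9](C)C>>COC(=O)[C@@H:1]1[C:2](C#N)=[N:5][O:6][C:9]1(C)C`. The nitrile oxide `N#C[C:2]#[N+:5][O-:6]` has a cyano group on its carbon end, C2, and its oxygen end is O6. In the alkene `COC(=O)[CH:1]=[C:9](C)C`, C9 bears two methyl groups, while C1 bears one hydrogen and the methoxycarbonyl group. The second member keeps the same nitrile oxide and has a cyano group on C1 in its place, as in `C[C:9](C)=[CH:1]C#N`. C2-C1 forms, O6-C9 forms, and a ring of five atoms closes. The change therefore sits directly on an atom that gains a bond.

What should this change do to the barrier? The forecaster pictured the alkene as the partner that would give electrons to the electron-poor nitrile oxide. It reasoned that the group on C1 would partly weaken that role in both members. The forecaster expected the cyano group to withdraw strongly and to lower the filled orbital of the alkene considerably. It expected the ester to withdraw less and to respond through its conjugation to the charge forming at C1. The forecaster concluded that the methoxycarbonyl member would have the lower barrier, and it also guessed the size of the gap.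

What follows is electronic energy at ωB97M-V/def2-TZVP on geometries from B3LYP-D3(BJ)/def2-SVP in the gas phase wherever nothing else is named, with each barrier counted from the separated molecules. On the direction: the blind forecast that the methoxycarbonyl member would have the lower barrier holds: the barrier in electronic energy above the separated molecules at ωB97M-V/def2-TZVP//B3LYP-D3(BJ)/def2-SVP in the gas phase for the methoxycarbonyl member, 11.7 kcal/mol, is lower than that for the cyano member, 15.0 kcal/mol. The blind forecast of 1.5 kcal/mol for the gap by which the methoxycarbonyl member would lie below the other, both barriers taken in electronic energy above the separated molecules at ωB97M-V/def2-TZVP//B3LYP-D3(BJ)/def2-SVP in the gas phase, came out 1.8 kcal/mol too small, which counts as a hit. Stated as one difference, the barrier in electronic energy above the separated molecules at ωB97M-V/def2-TZVP//B3LYP-D3(BJ)/def2-SVP in the gas phase of the cyano member lies 3.3 kcal/mol above that of the methoxycarbonyl member.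

What has to be known next is the geometry of each saddle point. The changed atom is C1, so the question begins with the distance from C1 to C2, and the distance from O6 to C9 comes with it. The methoxycarbonyl member has lengths of 2.24 Å for C2-C1 and 2.35 Å for O6-C9 at the transition state of the methoxycarbonyl member. The cyano member shows lengths of 2.23 Å for C2-C1 and 2.30 Å for O6-C9 at the transition state of the cyano member.

Distances alone leave open how far each bond has come. The bond orders are of Wiberg's kind, in the IAO basis, at B3LYP-D3(BJ)/def2-SVP. The two members are about the same in the C2-C1 distance, the share of its change in bond order that C2-C1 has made and the share of its change in bond order that O6-C9 has made, all at the transition state. That leaves the one distance still to be set side by side, at the far end of the alkene from C1: O6-C9 at the transition state of the methoxycarbonyl member, 2.35 Å, is longer than that bond at the transition state of the cyano member, 2.30 Å.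

Where on the path do these saddle points sit? The transition state is early in both members. And where does the step end? The reaction energy in electronic energy between the separate, relaxed molecules of the two sides at ωB97M-V/def2-TZVP//B3LYP-D3(BJ)/def2-SVP in the gas phase for the methoxycarbonyl member, -51.5 kcal/mol, is lower than that for the cyano member, -45.6 kcal/mol.

One more pair of barriers is there to inspect, from the method of the geometries. With that method, the barrier in electronic energy above the separated molecules at B3LYP-D3(BJ)/def2-SVP in the gas phase for the cyano member, 12.0 kcal/mol, is higher than that for the methoxycarbonyl member, 8.2 kcal/mol.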